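The groups at the reacting atoms can be read from the step as drawn, `C1C[C:9]([CH:4]=[CH2:7])=[CH:5]C1.COC[CH:6]=[S:8]>>COC[C@@H:6]1[C@@H:5]2CCC[C:9]2=[CH:4][CH2:7][S:8]1`. The step drawn here, read from left to right, is a hetero-Diels-Alder reaction of a diene with a thiocarbonyl compound.

On the left stands a cyclopentene that bears a vinyl group. Its ring double bond C5-C9 links C5, which carries one hydrogen and a ring methylene, to C9, which carries the vinyl group. That group is the double bond C4-C7, with a methylene end at C7. The diene termini are C5 and C7. Its partner is a thioaldehyde: C6 carries one hydrogen and the methoxymethyl group, and its double bond runs to S8, a terminal sulfur. On the right stands a single bicyclic molecule, in which a six-membered ring of S8, C6, C5, C9, C4 and C7 shares the edge C5-C9 with the five-membered carbocycle. Two bonds form: C5-C6 closes between the ring carbon and the thiocarbonyl carbon, and C7-S8 is a new bond between the methylene end and sulfur. C5-C9 drops to a single bond, C4-C7 drops to a single bond, C6-S8 drops to a single bond, and C9-C4 rises to a double bond. C5 and C6 are stereocentres in the product, each bearing one hydrogen.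

Both levels are run on one set of geometries, from B3LYP-D3(BJ)/def2-SVP; a reaction energy is the difference between the separate, relaxed molecules of the two sides; the comparison is of electronic energies in the gas phase. From M06-2X/def2-TZVP to ωB97M-V/def2-TZVP this step's reaction energy goes from -41.1 kcal/mol to -43.1 kcal/mol; the shift is -2.0 kcal/mol. Among the 160 steps counted for this class, the shift has its median at -2.8 kcal/mol; -4.3 kcal/mol to -1.4 kcal/mol holds eight of ten; this step, not one of those counted, lies inside that span. With a further step of this class in hand, the reaction energy at ωB97M-V/def2-TZVP is estimated as the one at M06-2X/def2-TZVP less 2.8 kcal/mol, give or take 1.5 kcal/mol, as far as that span reaches from the median; it is the shift's spread that the margin measures: how near either level comes to the true value is another matter; in this class the margin exceeds half of the median shift (1.5 kcal/mol against 2.8 kcal/mol): eight of ten counted steps shift the same way, by anything from -4.3 kcal/mol to -1.4 kcal/mol, so the rule gives the direction rather than the size. This step by the rule: -41.1 kcal/mol less 2.8 kcal/mol comes to -43.9 kcal/mol; the value computed at ωB97M-V/def2-TZVP is -43.1 kcal/mol; the difference, 0.8 kcal/mol, is inside the margin; taken over unchanged, the value at M06-2X/def2-TZVP would lie 2.0 kcal/mol from the one at ωB97M-V/def2-TZVP.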